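Student: How do I read this step from its structures, atom by atom?

Tutor: Start with the groups that sit on and next to the reacting atoms in the drawing: `Cc1ccc(/[N:7]=[CH:3]/[CH:8]=[CH:1]\[O:6][C:9](C)=O)cc1>>Cc1ccc([N:7]([C:9](C)=O)/[CH:3]=[CH:8]\[CH:1]=[O:6])cc1`. As drawn, from left to right, this step is a 1,5-shift of an acyl group from oxygen to nitrogen. The reactant has an imine at one end of a chain and an enol ester at the other. N7 is the imine nitrogen; it bears a para-tolyl group and is double-bonded to C3. C3 carries one hydrogen and is joined to C8, and C8 is double-bonded to C1. C1 also carries one hydrogen and is bonded to O6, the ester oxygen. The other neighbour of O6 is C9, the carbonyl carbon of an acetyl group, which bears a methyl group and a carbonyl oxygen of its own. The product is an amide with an aldehyde at the far end of its chain: N7 has the para-tolyl group, C3 and C9 as its three neighbours, and C1 is the aldehyde carbon with O6 as its carbonyl oxygen. The carbon-carbon double bond of each molecule is drawn cis. At C9, N7-C9 forms and O6-C9 breaks. Along the chain, N7-C3 drops to a single bond, C3-C8 rises to a double bond, C8-C1 drops to a single bond and C1-O6 rises to a double bond.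

One level serves throughout, B3LYP-D3(BJ)/def2-SVP, and the energies are electronic; nothing was optimised in a solvent model: the gas-phase geometries are kept, and the energy in such a model is computed on them as they are; as its zero a barrier has the reactant at its lowest located minimum. This step has a barrier of 12.7 kcal/mol in the gas phase and one of 12.2 kcal/mol in a conductor-like polarizable continuum model of acetonitrile; that makes a shift of -0.5 kcal/mol. Among the steps counted for the class, 155 in all, this change of medium moves the barrier by -1.8 kcal/mol in the median; -2.9 kcal/mol to -0.5 kcal/mol covers eight of ten steps; this step belongs to those counted and lies at the upper edge of that span. If a further step of this class is in question, the barrier in the gas phase less 1.8 kcal/mol serves as the estimate of the one in the conductor-like model of acetonitrile, in most cases within 1.3 kcal/mol, the span's greatest distance from the median; the margin speaks of the shift alone and leaves open whether the continuum model is right; the margin of this class is larger than half of its median shift (1.3 kcal/mol against 1.8 kcal/mol): in eight of ten counted steps the barrier shifts the same way, by -2.9 kcal/mol at one end and -0.5 kcal/mol at the other. Taking this step as the case, 12.7 kcal/mol less 1.8 kcal/mol is 10.9 kcal/mol, and the calculation in the conductor-like model of acetonitrile has 12.2 kcal/mol, and that leaves 1.3 kcal/mol, inside the margin; with nothing taken off the gap would be 0.5 kcal/mol: on this step the rule does worse than leaving the barrier as it is.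

How often such an estimate holds was counted on some computed cases of the class; for further cases it may hold less often.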